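Bromo member: `Br[C:9]([CH:6]=[C:8]=[O:7])=[O:3].C1C[C:10](=[O:5])C1>>Br[C:9]1=[CH:6][C:8](=[O:7])[O:5][C:10]2(CCC2)[O:3]1`. 4-chlorophenyl member: `Clc1ccc([C:9]([CH:6]=[C:8]=[O:7])=[O:3])cc1.C1C[C:10](=[O:5])C1>>Clc1ccc([C:9]2=[CH:6][C:8](=[O:7])[O:5][C:10]3(CCC3)[O:3]2)cc1`. The pair shown is made of two reactions of a single class: each time, from left to right as drawn, a [4+2] cycloaddition of an alpha-oxoketene with a carbonyl compound to a 1,3-dioxin-4-one.

One swap separates the two: the bromine on C9 in the bromo member is a 4-chlorophenyl group in the 4-chlorophenyl member. Left-hand side, each time: two molecules. One is the open chain carrying that group on C9, with C9 double-bonded to O3 and singly bonded to C6, and C6 double-bonded to C8, which carries O7. The other is cyclobutanone, partner in both reactions, with O5 double-bonded to C10 in a ring of four carbons. Right-hand side, each time: one molecule, with a six-membered ring running C9, C6, C8, O5, C10, O3, and C10 as the spiro atom shared with the four-membered ring. For both reactions, two bonds form: O3-C10 and C8-O5. No connection between atoms is lost outright. O3-C9 drops to a single bond, C6-C8 drops to a single bond, C10-O5 drops to a single bond, and C9-C6 rises to a double bond. Where the group sits: on C9 on both sides, so directly on an atom whose bonds change, and next to O3, one end of a new bond. In the 4-chlorophenyl member a ring carbon makes that attachment, and the chlorine stands para to it, further off.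

Gas phase and electronic energy are common to the four reaction energies; two reaction energies within 1.0 kcal/mol of each other are too close to call; otherwise the more negative one is named as the lower; for both members the reaction energy is taken between the separate, relaxed molecules of the two sides, right-hand side less left-hand side; the structures of reactants and products were optimised once, at B3LYP-D3(BJ)/def2-SVP, and both levels use them. At B3LYP/def2-SVP the bromo member shows a reaction energy of -12.3 kcal/mol, the 4-chlorophenyl member one of -23.9 kcal/mol; the 4-chlorophenyl member's reaction energy is the lower of the two, by 11.6 kcal/mol. At B3LYP-D3(BJ)/def2-SVP the reaction energy of the bromo member is -18.3 kcal/mol and that of the 4-chlorophenyl member -30.7 kcal/mol; the two differ by 12.4 kcal/mol, with the 4-chlorophenyl member the lower. Run the 4-chlorophenyl member's reaction forwards and the bromo member's backwards, on paper: the energy of that exchange is the 4-chlorophenyl member's reaction energy less the bromo member's. Putting B3LYP-D3(BJ)/def2-SVP in place of B3LYP/def2-SVP shifts the bromo member's reaction energy by -6.0 kcal/mol and the 4-chlorophenyl member's by -6.8 kcal/mol; the difference reads -11.6 kcal/mol at B3LYP/def2-SVP and -12.4 kcal/mol at B3LYP-D3(BJ)/def2-SVP and so changes by 0.8 kcal/mol. For 828 counted pairs from 470 reactions of the class, this change of level shifts a reaction energy by 5.6 kcal/mol and the difference within a pair by 0.5 kcal/mol, median sizes; in eight pairs out of ten the difference changes by at most 1.1 kcal/mol; for the 572 pairs that can be ranked at B3LYP/def2-SVP, the ranking at B3LYP-D3(BJ)/def2-SVP is the same in 503, reversed in 1 and too close to call in 68; this pair was itself counted for the class. If a further pair from the class is to be judged, take the difference at B3LYP-D3(BJ)/def2-SVP to be its value at B3LYP/def2-SVP: within 1.1 kcal/mol of that value eight times out of ten; the ranking is kept in 503 of 572 ranked pairs; for a single reaction energy the median shift is 5.6 kcal/mol: at least twice a difference's 0.5 kcal/mol; whether either level is right in itself, these counts do not say. Held against that rule, this pair's difference changes by 0.8 kcal/mol, within the rule's 1.1 kcal/mol; at B3LYP/def2-SVP as at B3LYP-D3(BJ)/def2-SVP, the lower reaction energy belongs to the 4-chlorophenyl member.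

How often such an estimate holds was counted on some computed cases of the class; for further cases it may hold less often.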